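How high is the barrier to this turn, and what does the molecule do on the way over? We turn to the drawing: `c1(C(NO)=O)ccc([CH2:3][N:5]([C:6](=[O:1])[c:2]2cccc[cH:4]2)[CH2:7]c2nnnn2Cc2ccccc2)cc1`. The moving part is C6-N5. The motion is a turn about the carbon-nitrogen bond of a tertiary amide. We read the groups around it: N5 carries methylene C3, which leads to a benzene ring bearing a hydroxamic acid, and methylene C7, which leads to a tetrazole ring with a benzyl group on its neighbouring nitrogen. C6 carries O1 and, through C2, a benzene ring. Behind the coordinates and energies stands the neural network potential OrbMol v2.

The forecaster took nitrogen donation into C6-N5 as the source of the barrier and saw the two rotamers as differing only in which methylene faced O1. It judged that the ring on C6 could not stay in plane with the crowded amide, and that the strain left in the start would be partly released at the saddle point, pulling the barrier below that of a simple aliphatic amide. It added that the ring could offer the carbonyl some conjugation once nitrogen stopped donating, that the gas phase gave the more polar form no outside stabilisation, and that the electron-poor tetrazole on C7 weakened donation a little. For the two minima it reasoned that both groups on nitrogen were arylmethyl groups of like size, leaving only dipoles and contacts among the tetrazole, the ring and O1 to separate them, and it placed the start slightly ahead. At the saddle point it pictured the lone pair leaving conjugation and N5 going pyramidal, with the axis stretching to an ordinary single bond between a carbonyl carbon and an amine nitrogen.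

Now we turn to the calculation. Gas-phase electronic energy is meant, measured from the first minimum, if nothing else is said. We find a saddle point 16.5 kcal/mol above the start in electronic energy and a free energy barrier of 16.8 kcal/mol at 298 K (low modes after Grimme). The path began from a single starting conformer. The guess for the barrier in electronic energy, 14.0 kcal/mol, came out 2.5 kcal/mol too low. We also note 15.1 kcal/mol in electronic energy for the reverse step. The second minimum sits 1.4 kcal/mol above the first in electronic energy. The free energy of the step at 298 K comes to 1.1 kcal/mol. On the end minus the start in electronic energy the forecaster named 0.5 kcal/mol, which is 0.9 kcal/mol too low. The potential was fitted to ωB97M-V/def2-TZVPD.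

Now we walk along the path, atom by atom. The side of O1 is held by C3 in the first minimum and by C7 in the second minimum. At the saddle point the dihedral angle O1-C6-N5-C3 comes to 79°; it is about 10° in the first minimum and about 165° in the second minimum. In the first minimum the dihedral angle O1-C6-N5-C7 is about -170°, at the transition state -71°, in the second minimum about -5°. At the saddle point both groups on N5 lean toward O1, one on each face of the carbonyl plane. C6-N5 is 1.37 Å in the first minimum, 1.43 Å in the transition state and 1.36 Å in the second minimum. On the axis at the transition state the forecaster named 1.44 Å, which is 0.01 Å too long. The total of the bond angles around N5 is 360° in the first minimum, about 350° at the saddle and 359° in the second minimum. In the first minimum C6-O1 is 1.22 Å, at the transition state 1.21 Å, in the second minimum 1.22 Å. We now leave N5 for the ring. C6-C2 measures 1.49 Å at the saddle point, against 1.50 Å in the first minimum and 1.50 Å in the second minimum. At the transition state the departure from flat about C6-C2 comes to about 5°; it is about 45° in the first minimum and about 60° in the second minimum. A turn about C6-C2 comes with the motion. Only one of the two ways over the top was computed.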